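`C#C[C@H]1N[C@H:1]1[C:4]#[N:7]`

Three atoms make up the ring in which the bonds change at the saddle point: C1, C4 and N7. C1 is a carbon of the three-membered ring that also holds the nitrogen with its hydrogen, and C4 and N7 are the two atoms of the cyano group.

What does the step do to them? In the reactant `C#C[C@H]1N[C@H:1]1[C:4]#[N:7]` the cyano group hangs on C1 through its carbon. In the product `C#C[C@H]1N[C@H:1]1[N+:7]#[C-:4]` the same two atoms hang on C1 through the nitrogen, N7 carries a formal positive charge and C4 a formal negative one. So C1-C4 breaks and C1-N7 forms. The ethynyl group on the neighbouring ring carbon is drawn the same on both sides, and so is the small ring itself.

At which level were the structures found? The saddle point and the two minima beside it were optimised at B3LYP-D3(BJ)/def2-SVP in the gas phase. All further levels are single points on these structures.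

How is the energy counted? Throughout, energies are given in electronic energy at B3LYP-D3(BJ)/def2-SVP in the gas phase, unless something else is named, and a barrier is counted from the minimum at the reactant end of the path.

How high is the climb at the level of the optimisation, and where does the path end? The calculation gives a 62.1 kcal/mol barrier in electronic energy above the minimum at the reactant end of the path at B3LYP-D3(BJ)/def2-SVP in the gas phase. For the two ends it gives a reaction energy of 18.7 kcal/mol in electronic energy between the minima at the two ends of the path at B3LYP-D3(BJ)/def2-SVP in the gas phase.

What happens when the dispersion term is left away and functional and basis set stay? The calculation then gives a 62.4 kcal/mol barrier in electronic energy above the minimum at the reactant end of the path at B3LYP/def2-SVP//B3LYP-D3(BJ)/def2-SVP in the gas phase. Seen from the other side, at B3LYP-D3(BJ)/def2-SVP, in electronic energy, the D3(BJ) dispersion term moves the barrier, counted from the minimum at the reactant end of the path, by 0.4 kcal/mol, which counts as about the same. Between the two minima the calculation gives a reaction energy of 19.0 kcal/mol in electronic energy between the minima at the two ends of the path at B3LYP/def2-SVP//B3LYP-D3(BJ)/def2-SVP in the gas phase.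

What does the next functional, with its own basis set, make of the same cyano group on its way round C1? The calculation gives a 59.0 kcal/mol barrier in electronic energy above the minimum at the reactant end of the path at M06-2X/def2-TZVP//B3LYP-D3(BJ)/def2-SVP in the gas phase. As for the shift, going from B3LYP-D3(BJ)/def2-SVP to M06-2X/def2-TZVP//B3LYP-D3(BJ)/def2-SVP, in electronic energy in the gas phase, lowers the barrier, counted from the minimum at the reactant end of the path, by 3.1 kcal/mol. For the product against the reactant it gives a reaction energy of 18.9 kcal/mol in electronic energy between the minima at the two ends of the path at M06-2X/def2-TZVP//B3LYP-D3(BJ)/def2-SVP in the gas phase.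

One functional remains, in the same basis set as the one just used. How high does it put the saddle point? The calculation gives a 58.4 kcal/mol barrier in electronic energy above the minimum at the reactant end of the path at ωB97M-V/def2-TZVP//B3LYP-D3(BJ)/def2-SVP in the gas phase. Between the ends of the path it gives a reaction energy of 19.1 kcal/mol in electronic energy between the minima at the two ends of the path at ωB97M-V/def2-TZVP//B3LYP-D3(BJ)/def2-SVP in the gas phase. Against the level of the optimisation, going from B3LYP-D3(BJ)/def2-SVP to ωB97M-V/def2-TZVP//B3LYP-D3(BJ)/def2-SVP, in electronic energy in the gas phase, lowers the barrier, counted from the minimum at the reactant end of the path, by 3.7 kcal/mol.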